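Which bonds have to be made and broken here? You read them off the atom labels of the reaction as drawn: `[BH3-:1][NH3+:7].COC(=O)OC[C:5](C)=[O:4]>>[BH2:1][NH2:7].COC(=O)OC[C@@H:5](C)[OH:4]`. As drawn, from left to right, this step is a transfer of two hydrogens from an amine borane to a carbonyl group. Where do you start? On the left, with `[BH3-:1][NH3+:7]`: boron B1 is joined to nitrogen N7, each carries three hydrogens, B1 has a formal minus charge and N7 a formal plus charge. And its partner? That is `COC(=O)OC[C:5](C)=[O:4]`, where C5 is the carbonyl carbon, double-bonded to O4. C5 also carries a methyl group and a methylene group, and the methylene group leads through an oxygen to a carbonate group capped by a methyl group. What happens to the hydrogens? H1 passes from B1 to C5: B1-H1 breaks and H1-C5 forms. H7 passes from N7 to O4: H7-N7 breaks and H7-O4 forms. C5-O4 drops to a single bond. What stands on the right? One product is `[BH2:1][NH2:7]`, with two hydrogens on B1, two on N7 and no formal charges. The other is the alcohol `COC(=O)OC[C@@H:5](C)[OH:4]`: O4 carries the former H7, and C5 now bears four different groups and is drawn with one configuration. The geometries come from B3LYP-D3(BJ)/def2-SVP and stay the same at both levels; all energies are electronic energies in the gas phase; each reaction energy is taken between the separate, relaxed molecules of the two sides. At M06-2X/def2-TZVP this step's reaction energy is -25.3 kcal/mol; at ωB97M-V/def2-TZVP it is -22.9 kcal/mol: a shift of +2.4 kcal/mol. In this class, with 296 steps counted, the same change of level shifts the reaction energy by +2.3 kcal/mol in the median, by +2.0 kcal/mol to +2.7 kcal/mol in eight of ten; among those counted, this step lies inside that span. Given a further step of the class, its reaction energy at M06-2X/def2-TZVP plus 2.3 kcal/mol stands for the one at ωB97M-V/def2-TZVP, usually to within 0.4 kcal/mol (how far that span reaches from its median); such a margin covers the move from one level to the other and says nothing of the error left at the second. This step by the rule: -25.3 kcal/mol plus 2.3 kcal/mol comes to -23.0 kcal/mol, against -22.9 kcal/mol at ωB97M-V/def2-TZVP, 0.1 kcal/mol away, inside the margin.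

How often such an estimate holds was counted on some computed cases of the class; for further cases it may hold less often.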